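Take the step on the board with me: `C/[N:7]=[N+:3](\C)[N-:1]C(=O)CC#N.[CH:6]#[CH:5]>>C[N:7]1[N:3](C)[N:1](C(=O)CC#N)[CH:5]=[CH:6]1`. The forecaster thought that the two end nitrogens of this chain would not be equivalent. Before we follow that thought, read the drawing.

As drawn, from left to right, this step is a 1,3-dipolar cycloaddition of an azimine to an alkyne.

Partner A is `C/[N:7]=[N+:3](\C)[N-:1]C(=O)CC#N`, which bears N1, N3 and N7, and partner B is `[CH:6]#[CH:5]`, which bears C5 and C6. N7 bears a methyl group, and N3 in the middle bears another methyl group and the formal plus charge. N1 bears the formal minus charge and the acyl group, whose far end is a cyano group. Which bonds must form? N7-C6 and N1-C5. Count the atoms: N7, N3 and N1 from one side, C5 and C6 from the other, so a ring of five closes. N7-N3 drops to a single bond, and the triple bond of partner B becomes the double bond of the ring.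

What did the forecaster make of this? It reasoned that N7, with its methyl group, would be the nucleophilic end. It thought that the carbonyl group would draw electron density away from N1 and leave that nitrogen a poorer donor. The forecaster concluded that N7-C6 should be the shorter of the two forming bonds at the transition state and that N1-C5 should be the longer.

And the height of the climb? The forecaster argued that partner B would be stiff and unactivated. It reasoned that partner A would pay for bending its ends and for losing part of the conjugation of the acyl group with N1. The forecaster reasoned that the reactivity of nitrogen dipoles and a strongly exothermic ring closure would keep the transition state from being late. From these costs and gains the forecaster inferred a figure for the barrier. It expected the transition state to be central, neither early nor late.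

Now to the calculation. What does it locate? A saddle point with a single imaginary frequency of 404i cm-1. Begin with the bond at the methyl end, where the optimised structure has N7-C6 measuring 2.09 Å at the transition state.

The forecast of 2.15 Å for N7-C6 came out 0.06 Å too long, which counts as a hit.

Turn now to the bond at the acyl end, and you find N1-C5 measuring 2.18 Å.

The forecast of 2.35 Å for N1-C5 came out 0.17 Å too long.

How far have these bonds come? By bond order is meant the Wiberg bond order in the IAO basis, by charge the IAO charge, at B3LYP-D3(BJ)/def2-SVP. At the saddle point you read an N7-C6 bond order of 0.37 at the transition state and an N1-C5 bond order of 0.30. The bonds already present in the partners show an N7-N3 bond order of 1.33, an N3-N1 bond order of 1.23 and a C6-C5 bond order of 2.54. N7-C6 stands at 33% of its change in bond order, and N1-C5 stands at 30% of its change in bond order. On average the two forming bonds stand at 31% of their change in bond order. Along the path the bonds change in one stage. As for where the saddle point lies on the path, the blind forecast that the transition state would be central does not hold: this is an early transition state.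

What remains is the energy. Barriers are counted from the separated molecules; unless something else is named they are given in electronic energy, in the gas phase, at ωB97M-V/def2-TZVP//B3LYP-D3(BJ)/def2-SVP. Split the climb into its parts, and the 10.5 kcal/mol of electronic energy to distort partner A, the 8.1 kcal/mol of electronic energy to distort partner B and the electronic interaction energy of -12.2 kcal/mol between them add up to the barrier of 6.4 kcal/mol in electronic energy above the separated molecules at B3LYP-D3(BJ)/def2-SVP in the gas phase. For the whole step, the computed profile ends at a reaction energy of -61.7 kcal/mol in electronic energy between the separate, relaxed molecules of the two sides at ωB97M-V/def2-TZVP//B3LYP-D3(BJ)/def2-SVP in the gas phase. How high is the saddle point, then? In the calculation, the barrier in electronic energy above the separated molecules in the gas phase, always with the saddle point and the minima on both sides as optimised at B3LYP-D3(BJ)/def2-SVP, comes to 6.4 kcal/mol at B3LYP-D3(BJ)/def2-SVP, 8.3 kcal/mol at PBE0-D3(BJ)/def2-TZVP, 12.0 kcal/mol at ωB97X-D/6-311+G(d,p), 9.3 kcal/mol at ωB97X-D/def2-SVP and 11.6 kcal/mol at ωB97M-V/def2-TZVP.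

The blind forecast of 21.0 kcal/mol for the barrier in electronic energy above the separated molecules at ωB97M-V/def2-TZVP//B3LYP-D3(BJ)/def2-SVP in the gas phase came out 9.4 kcal/mol too high.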